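`C[N+:6]([C-:9](c1ccccc1F)[CH:5]=[CH2:1])=[CH2:4]>>C[N:6]1[C:9](c2ccccc2F)=[CH:5][CH2:1][CH2:4]1`

`C[N+:6]([C-:9](C1CCCC1)[CH:5]=[CH2:1])=[CH2:4]>>C[N:6]1[C:9](C2CCCC2)=[CH:5][CH2:1][CH2:4]1`

Taken from left to right as drawn, the one reaction is a 1,5-electrocyclisation of a C-vinyl azomethine ylide and so is the other.

The single change between the two structures is the group on C9: a 2-fluorophenyl ring in the 2-fluorophenyl member, a cyclopentyl ring in the cyclopentyl member. On the left-hand side of both reactions stands an open chain. In it, N6 bears a formal positive charge and a double bond to the methylene carbon C4, and the neighbouring C9 bears a formal negative charge and links N6 to a vinyl unit, C5 and C1. On the right-hand side of both stands a neutral five-membered ring containing one nitrogen. The new bond is C4-C1, which joins the two ends of the open chain. C9-C5 rises to a double bond. N6-C4 drops to a single bond, and C5-C1 drops to a single bond. No connection between two atoms is gone outright. The formal charges on N6 and C9 are absent on the right-hand side. On both sides the varied group sits directly on C9, an atom whose bonds change: C9 is one end of C9-C5 and stands two bonds from each of C4 and C1, the atoms of the new bond.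

The same structures, those optimised in the gas phase, are used in both media; one definition serves both members: right-hand side less left-hand side, taken between the reactant and the product, each at its lowest located minimum; lower means further towards the negative; at 1.0 kcal/mol or less apart, two reaction energies are too close to call; only the medium changes; the reaction energies stay electronic and at B3LYP-D3(BJ)/def2-SVP.

For the reaction energy in the gas phase the calculation returns -36.6 kcal/mol for the 2-fluorophenyl member and -40.9 kcal/mol for the cyclopentyl member; the two differ by 4.3 kcal/mol, with the cyclopentyl member the lower.

The reaction energies in a conductor-like polarizable continuum model of acetonitrile are -35.7 kcal/mol (the 2-fluorophenyl member) and -39.0 kcal/mol (the cyclopentyl member); the cyclopentyl member's reaction energy is the lower of the two, by 3.3 kcal/mol.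

Subtracting the 2-fluorophenyl member's reaction energy from the cyclopentyl member's gives the energy of a formal exchange: the cyclopentyl member's reaction forwards, the 2-fluorophenyl member's backwards.

The shifts from the gas phase to the conductor-like model of acetonitrile are +0.9 kcal/mol (the 2-fluorophenyl member) and +1.9 kcal/mol (the cyclopentyl member); the difference between the two changes by 1.0 kcal/mol, from -4.3 kcal/mol to -3.3 kcal/mol.

Within the class (122 counted pairs from 78 reactions), a pair's difference changes by a median of 0.7 kcal/mol, against 1.8 kcal/mol for a reaction energy alone, both as sizes; in eight pairs out of ten the change is 1.5 kcal/mol or less; ranking is possible in the gas phase for 107 pairs: in the conductor-like model of acetonitrile the ranking comes out the same in 93, opposite in 1, too close to call in 13; this pair was itself counted.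

If the pair is a new one of this class, the difference in the gas phase is kept as the estimate in the conductor-like model of acetonitrile, with 1.5 kcal/mol either way covering eight cases out of ten; the ranking is kept in 93 of 107 ranked pairs; single reaction energies are shifted at least twice as much, 1.8 kcal/mol against 0.7 kcal/mol in the median; the 1.5 kcal/mol reflects how the differences scatter, not how accurate the continuum model is.

The rule, applied to this pair, misses by 1.0 kcal/mol, within the 1.5 kcal/mol allowed; and the cyclopentyl member keeps the lower reaction energy from the gas phase to the conductor-like model of acetonitrile.

How often such an estimate holds was counted on some computed cases of the class; for further cases it may hold less often.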